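The forecaster could see the two drawn structures, the list of bonds that change, and the method and medium of the calculation. It saw no computed energy, no computed length and no bond order. The step to be judged is `[H]/[N:2]=[CH:7]\C.C[C:4](=[CH2:5])[CH3:1]>>C[C:4]([CH2:5][CH:7](C)[NH2:2])=[CH2:1]`, and partner A is `[CH2:5]=[C:4](C)[CH3:1]`, which bears C1, C4, C5 and H1, and partner B is `[H]/[N:2]=[CH:7]\C`, which bears N2 and C7. Read from the drawing, C7-C5 forms and N2-H1 forms, while C1-H1 breaks. Within the same step C4-C5 drops to a single bond, C1-C4 rises to a double bond and C7-N2 drops to a single bond. The reacting atoms C1, H1, N2, C7, C5 and C4 can be traced as a ring of six atoms, so every change can be drawn within one cycle.

The forecaster reasoned that all these changes would belong to one cyclic transition state. It thought that the imine would be a sluggish partner, and it argued that neither its nitrogen nor its carbon carries a group that should polarize the double bond further. The forecaster judged that the methyl group on C4 would give some electron release to the alkene but no real activation. With both partners unactivated, the climb was expected to be that of an unassisted gas-phase process of this type. For the geometry, the forecaster pictured the migrating hydrogen as pulled away from its carbon beyond a normal bond length. The new carbon-carbon contact was expected to be a partially formed bond of the sort it thought usual in cyclic transition states. The forecaster reasoned that the balance of bonds traded should leave the reaction energy near zero or mildly negative, so the saddle point should stand neither near the reactants nor near the product.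

The calculation locates a saddle point with a single imaginary frequency of 1492i cm-1. The geometry there shows 2.24 Å for C7-C5 and 1.30 Å for N2-H1 and 1.40 Å for C1-H1 at the transition state. For reference, the migrating hydrogen starts from a C1-H1 distance of 1.10 Å at the reactant end of the path, and the new carbon-carbon bond ends at a C7-C5 distance of 1.55 Å at the product end of the path. How far each bond has changed needs a definition: charges are IAO charges and bond orders are Wiberg bond orders in the IAO basis, at B3LYP-D3(BJ)/def2-SVP. By that count, C7-C5 has covered 37% of the way to its product bond order at the transition state, and C1-H1 has covered 55% of the way to its product bond order. For the hydrogen in flight, at the transition state, C1-H1 and N2-H1 are about equally far along. Over the whole set, on average the three forming and breaking bonds stand at 48% of their change in bond order at the transition state. As for the course of the reaction, along the path the bonds change in one stage.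

The energy comes next, and its convention is stated once: the level is ωB97M-V/def2-TZVP//B3LYP-D3(BJ)/def2-SVP in the gas phase and the energies are given in electronic energy, unless something else is named; a barrier is counted from the separated molecules. The calculation gives a barrier of 32.0 kcal/mol in electronic energy above the separated molecules at ωB97M-V/def2-TZVP//B3LYP-D3(BJ)/def2-SVP in the gas phase. Splitting the climb between the two molecules, the electronic distortion energy of partner A at B3LYP-D3(BJ)/def2-SVP in the gas phase, 35.0 kcal/mol, is larger than that of partner B, 8.8 kcal/mol. Against that cost stands an electronic interaction energy of -19.9 kcal/mol between the two distorted partners at the transition state at B3LYP-D3(BJ)/def2-SVP in the gas phase.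

The verdicts go item by item. On the barrier: the blind forecast of 33.0 kcal/mol for the barrier in electronic energy above the separated molecules at ωB97M-V/def2-TZVP//B3LYP-D3(BJ)/def2-SVP in the gas phase came out 1.0 kcal/mol too high, which counts as a hit. On the carbon-carbon contact: the blind forecast of 2.15 Å for C7-C5 at the transition state came out 0.09 Å too short, which counts as a hit. On the breaking bond to hydrogen: the forecast of 1.35 Å for C1-H1 came out 0.05 Å too short, which counts as a hit. On the place of the saddle point along the path: the blind forecast that the transition state would be central holds: the saddle point is central.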